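The question: follow the bonds of an azide and an alkene along the path on which the two molecules combine into a ring.

At the reactant end of the path stand two molecules, the azide `COC(=O)N=[N+]=[N-]` and the alkene `C=COC`. With labels on the reacting atoms, the step is drawn as `COC(=O)[N:6]=[N+:9]=[N-:8].CO[CH:7]=[CH2:1]>>COC(=O)[N:6]1[N:9]=[N:8][CH2:1][C@H:7]1OC`. The step drawn here, read from left to right, is a 1,3-dipolar cycloaddition of an azide to an alkene.

Start with the azide. N6 carries the ester group and is doubly bonded to N9. N9 is the central nitrogen, with a formal positive charge, and it is doubly bonded to N8, the terminal nitrogen, with a formal negative charge. In the alkene, C7 and C1 are joined by a double bond. C7 carries one hydrogen and the methoxy group, and C1 is a methylene end.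

The drawn product tells which bonds must change. N6-C7 forms and N8-C1 forms, so two new bonds join a nitrogen to a carbon. They close a ring of five atoms, running N6, N9, N8, C1, C7. In the same step N6-N9 drops to a single bond and C7-C1 drops to a single bond. The ester group stays on N6, the methoxy group stays on C7, and the formal charges are gone from the drawing.

Unless the sentence names something else, read every energy as electronic energy at B3LYP-D3(BJ)/def2-SVP in the gas phase and every barrier as measured from the complex of the two partners. The charges are IAO charges and the bond orders are of Wiberg's kind, in the IAO basis.

The atoms to watch are N6 and C7 on one side of the forming ring, N8 and C1 on the other. 2% of the way along the stretch of the path in which the bonds change, the electronic energy at B3LYP-D3(BJ)/def2-SVP in the gas phase lies 9.6 kcal/mol above the complex of the two partners; N6-C7 measures 2.63 Å (bond order 0.04), N8-C1 measures 2.62 Å (0.07).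

Where does the transition state lie? The transition state lies at 38% of the stretch of the path in which the bonds change. The saddle point carries a 15.7 kcal/mol barrier above the complex of the two partners, in electronic energy at B3LYP-D3(BJ)/def2-SVP in the gas phase. Beside it stands a 20.6 kcal/mol barrier above the complex of the two partners, in electronic energy at ωB97M-V/def2-TZVP//B3LYP-D3(BJ)/def2-SVP in the gas phase.

How far have the two forming bonds come at the transition state? The two forming bonds have made 33% of their change in bond order at the transition state, on average: by that measure (under 40% early, over 60% late) it is early; where it lies on the way, in per cent of the stretch, is another measure.

Which of the two has come further there? At the transition state, N6-C7 is less advanced than N8-C1.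

Do N6-C7 and N8-C1 change at once, or one after the other? Along the path N8-C1 changes before N6-C7. Along the path the bonds change in one stage.

At which place on the path does each bond pass the middle of its change? N8-C1 reaches half of its change at 42% of the stretch of the path in which the bonds change, and N6-C7 reaches half of its change at 66% of that stretch.

Return to N6-C7 and N8-C1 once more. 76% of the way along the stretch of the path in which the bonds change, the electronic energy at B3LYP-D3(BJ)/def2-SVP in the gas phase lies 2.0 kcal/mol above the complex of the two partners; N6-C7 measures 1.94 Å (bond order 0.59), N8-C1 measures 1.52 Å (0.94). The path goes on beyond the point at 76% of that stretch: the energy there is still 24.6 kcal/mol above the minimum at the product end of the path. The calculation gives a reaction energy of -22.6 kcal/mol between the minima at the two ends of the path, in electronic energy at B3LYP-D3(BJ)/def2-SVP in the gas phase.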